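Notes to self on `F[C:9]([CH:2]=[CH2:5])=[CH2:7].CS(=O)(=O)/[CH:8]=[CH:6]/C>>CS(=O)(=O)[C@H:8]1[CH2:7][C:9](F)=[CH:2][CH2:5][C@@H:6]1C`. Start with the substituents. In the diene `F[C:9]([CH:2]=[CH2:5])=[CH2:7]` the fluorine sits on C9, an inner carbon; C2 carries only hydrogen, and the two ends C5 and C7 are plain methylene groups. In the alkene `CS(=O)(=O)/[CH:8]=[CH:6]/C` the methylsulfonyl group sits on C8 and a methyl group on C6, on opposite sides of the double bond as drawn.

Bond bookkeeping from the drawings: C5-C6 forms and C7-C8 forms. C5-C2 drops to a single bond, C9-C7 drops to a single bond, C6-C8 drops to a single bond. C2-C9 rises to a double bond. The product `C[C@H:6]1[CH2:5][CH:2]=[C:9](F)[CH2:7][C@@H:8]1S(C)(=O)=O` is a cyclohexene with fluorine on the new double bond. The sulfonyl-bearing C8 is joined to C7, next to the fluorinated C9, and the methyl-bearing C6 is joined to C5.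

At the saddle point the reacting atoms form a ring of six, and the approach located is the exo one. How high is the barrier, and how does the number depend on the level named next to it? Convention for these notes: what follows is electronic energy at B3LYP-D3(BJ)/def2-SVP in the gas phase wherever nothing else is named, with each barrier counted from the separated molecules.

On its own geometries the calculation finds a barrier of 10.8 kcal/mol in electronic energy above the separated molecules at B3LYP-D3(BJ)/def2-SVP in the gas phase. The energy of the step is a reaction energy of -49.0 kcal/mol in electronic energy between the separate, relaxed molecules of the two sides at B3LYP-D3(BJ)/def2-SVP in the gas phase.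

What does the dispersion term contribute? Leaving it out gives a barrier of 22.7 kcal/mol in electronic energy above the separated molecules at B3LYP/def2-SVP//B3LYP-D3(BJ)/def2-SVP in the gas phase. Stated as a shift, at B3LYP-D3(BJ)/def2-SVP, in electronic energy, the D3(BJ) dispersion term lowers the barrier, counted from the separated molecules, by 11.9 kcal/mol.

Next, same name but the other basis set. The single points yield a barrier of 16.8 kcal/mol in electronic energy above the separated molecules at B3LYP-D3(BJ)/def2-TZVP//B3LYP-D3(BJ)/def2-SVP in the gas phase. Against the starting value, in electronic energy in the gas phase, the change from B3LYP-D3(BJ)/def2-SVP to B3LYP-D3(BJ)/def2-TZVP//B3LYP-D3(BJ)/def2-SVP raises the barrier, counted from the separated molecules, by 6.0 kcal/mol.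

Then another functional with the original basis set. Here I get a barrier of 9.3 kcal/mol in electronic energy above the separated molecules at PBE0-D3(BJ)/def2-SVP//B3LYP-D3(BJ)/def2-SVP in the gas phase. For the difference, in electronic energy in the gas phase, the change from B3LYP-D3(BJ)/def2-SVP to PBE0-D3(BJ)/def2-SVP//B3LYP-D3(BJ)/def2-SVP lowers the barrier, counted from the separated molecules, by 1.5 kcal/mol.

Two levels remain. For one of them, in electronic energy in the gas phase, the change from B3LYP-D3(BJ)/def2-SVP to ωB97X-D/def2-TZVP//B3LYP-D3(BJ)/def2-SVP raises the barrier, counted from the separated molecules, by 10.2 kcal/mol. For the other, in electronic energy in the gas phase, the change from B3LYP-D3(BJ)/def2-SVP to ωB97M-V/def2-TZVP//B3LYP-D3(BJ)/def2-SVP raises the barrier, counted from the separated molecules, by 8.7 kcal/mol.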